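The step as drawn for the methoxycarbonyloxy member is `C/[N+:7]([CH2-:3])=[CH:4]\C.COC(=O)OC[C:1]#[CH:5]>>COC(=O)OC[C:1]1=[CH:5][C@H:4](C)[N:7](C)[CH2:3]1`. Both members start from the azomethine ylide `[CH2-:3]/[N+:7](C)=[CH:4]/C`, which has a methyl group on N7, a methyl group on C4 and only hydrogens on C3. The alkyne `[CH:5]#[C:1]COC(=O)OC` has a hydrogen on C5 and a methylene on C1, and that methylene bears the methoxycarbonyloxy group. In the propyl member the alkyne is `[CH:5]#[C:1]CCCC`, and the same methylene bears a propyl group. C3-C1 and C4-C5 form, and a ring of five atoms closes. The varied group stands on the carbon next to C1, and neither C1 nor C5 carries it directly.

What should this one change do? From these structures the forecaster reasoned that the ylide's filled orbital would meet the alkyne's empty orbital, and that anything lowering that empty orbital would lower the barrier. The forecaster expected the carbonate oxygen to pull on the triple bond through the one saturated carbon, and it expected the propyl chain to leave the alkyne unactivated. It thought that the carbonate oxygens could sit near the nitrogen-methyl region of the ylide and add some stabilisation. The forecaster reasoned that both effects would point the same way, and that neither would be strong without conjugation to the alkyne. It concluded that the methoxycarbonyloxy member should have the lower barrier.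

The setting, unless another is named: electronic energy, ωB97M-V/def2-TZVP//B3LYP-D3(BJ)/def2-SVP, the gas phase, with a barrier measured from the separated molecules. The blind forecast that the methoxycarbonyloxy member would have the lower barrier holds: the barrier in electronic energy above the separated molecules at ωB97M-V/def2-TZVP//B3LYP-D3(BJ)/def2-SVP in the gas phase for the methoxycarbonyloxy member, -5.3 kcal/mol, is lower than that for the propyl member, -0.9 kcal/mol. As to the size of the gap, the blind forecast of 1.5 kcal/mol for the gap by which the methoxycarbonyloxy member would lie below the other, both barriers taken in electronic energy above the separated molecules at ωB97M-V/def2-TZVP//B3LYP-D3(BJ)/def2-SVP in the gas phase, came out 2.9 kcal/mol too small. Between the two members, the barrier in electronic energy above the separated molecules at ωB97M-V/def2-TZVP//B3LYP-D3(BJ)/def2-SVP in the gas phase of the propyl member lies 4.4 kcal/mol above that of the methoxycarbonyloxy member.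

Now the transition states, and for them by bond order is meant the Wiberg bond order in the IAO basis, by charge the IAO charge, at B3LYP-D3(BJ)/def2-SVP. C3-C1 ends on C1, next to the changed carbon, and C4-C5 ends on C5, at the other end of the triple bond. How do these two bonds stand in each member? C4-C5 and C3-C1 are about equally far along at the transition state of the methoxycarbonyloxy member, and C3-C1 and C4-C5 are about equally far along at the transition state of the propyl member. As for the position on the path, the transition state is early in both members.

What do the reacting atoms show across the pair? The two members are about the same in the share of its change in bond order that C4-C5 has made, the share of its change in bond order that C3-C1 has made, the charge on C4, the charge on C3 and the charge on C1, all at the transition state. At C5, the alkyne carbon that bears the hydrogen, the charge on C5 at the transition state of the propyl member, -0.29 e, is more negative than that at the transition state of the methoxycarbonyloxy member, -0.25 e.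

Where does the step end? The reaction energy in electronic energy between the separate, relaxed molecules of the two sides at ωB97M-V/def2-TZVP//B3LYP-D3(BJ)/def2-SVP in the gas phase for the methoxycarbonyloxy member, -94.5 kcal/mol, is lower than that for the propyl member, -91.1 kcal/mol.

Last come the two barriers at the level of the geometries, where the barrier in electronic energy above the separated molecules at B3LYP-D3(BJ)/def2-SVP in the gas phase for the methoxycarbonyloxy member, -7.4 kcal/mol, is lower than that for the propyl member, -2.8 kcal/mol.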